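Student: Given `CC(C)(c1ccc(Br)cc1)[C:5]#[CH:9].Cl[B:6](Cl)[Cl:1]>>CC(C)(c1ccc(Br)cc1)/[C:5](=[CH:9]/[B:6](Cl)Cl)[Cl:1]`, which bonds have to change, and how high is the barrier?

Tutor: Start with the bonds. Reading the labels across the arrow, C9-B6 forms and C5-Cl1 forms, while B6-Cl1 breaks. C9 is the end of the alkyne that carries the hydrogen. C5 is the inner alkyne carbon, joined to the carbon that bears the two methyl groups and the bromophenyl ring. So boron ends up on one alkyne carbon and Cl1 on the other, and B6 keeps its two remaining chlorines. C9-C5 is drawn triple on the left of the arrow and double on the right.

As drawn, from left to right, this step is a haloboration of an alkyne, boron and the halogen adding to one side over four centres.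

Now for your second question. We have a saddle point and the minima on both sides, all optimised at B3LYP-D3(BJ)/def2-SVP. Every other level here is a single point on those geometries. That leaves three things to ask. How high is the barrier at each level? What is the reaction energy at each level? And how far does each barrier lie from the one at the geometry's own level?

Begin with the geometry's own level. Unless something else is named, an energy here is an electronic energy at B3LYP-D3(BJ)/def2-SVP in the gas phase and a barrier is counted from the separated molecules. For this step, the calculation arrives at a 5.5 kcal/mol barrier at B3LYP-D3(BJ)/def2-SVP in the gas phase, in electronic energy, above the separated molecules. The step as a whole comes with a -23.7 kcal/mol reaction energy at B3LYP-D3(BJ)/def2-SVP in the gas phase, in electronic energy, between the separate, relaxed molecules of the two sides.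

Now for the next single point. What does it say of the same saddle point? On those geometries, the calculation yields a 2.6 kcal/mol barrier at PBE0-D3(BJ)/def2-SVP//B3LYP-D3(BJ)/def2-SVP in the gas phase, in electronic energy, above the separated molecules. For the step as a whole it returns a -27.1 kcal/mol reaction energy at PBE0-D3(BJ)/def2-SVP//B3LYP-D3(BJ)/def2-SVP in the gas phase, in electronic energy, between the separate, relaxed molecules of the two sides. In electronic energy in the gas phase, the change from B3LYP-D3(BJ)/def2-SVP to PBE0-D3(BJ)/def2-SVP//B3LYP-D3(BJ)/def2-SVP lowers the barrier, counted from the separated molecules, by 2.9 kcal/mol.

One more single point remains. What do the same questions bring here? On the same geometries, the result is a 10.4 kcal/mol barrier at ωB97M-V/def2-TZVP//B3LYP-D3(BJ)/def2-SVP in the gas phase, in electronic energy, above the separated molecules. Beside it stands a -19.4 kcal/mol reaction energy at ωB97M-V/def2-TZVP//B3LYP-D3(BJ)/def2-SVP in the gas phase, in electronic energy, between the separate, relaxed molecules of the two sides. In electronic energy in the gas phase, the change from B3LYP-D3(BJ)/def2-SVP to ωB97M-V/def2-TZVP//B3LYP-D3(BJ)/def2-SVP raises the barrier, counted from the separated molecules, by 4.9 kcal/mol.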